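Start with the bonds to be made and broken in this reaction: `c1ccc([C:1]#[N+:3][S-:6])cc1.CNC(=O)[CH:2]=[CH2:7]>>CNC(=O)[C@H:2]1[S:6][N:3]=[C:1](c2ccccc2)[CH2:7]1`. Two bonds form, C1-C7 and S6-C2. Nothing breaks outright. C1-N3 is drawn triple on the left and double on the right, and C7-C2 drops to a single bond.

What are you looking at on the left? One molecule holds a chain of three atoms, C1, N3 and S6. N3 carries the formal plus charge, S6 carries the formal minus charge, and C1 holds the phenyl ring. The other molecule is an alkene. C7 is its methylene end, and C2 carries the amide group, whose nitrogen bears a methyl group.

Now read the connections on the right. C1 is joined to C7, S6 is joined to C2, and N3 stays between C1 and S6, so a ring closes. Count the atoms of the ring in the drawn product and you get five: one sulfur, one nitrogen and three carbons. The phenyl ring and the amide group stand on that ring as substituents.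

The step drawn here, read from left to right, is a 1,3-dipolar cycloaddition of a nitrile sulfide to an alkene.

Numbers come next, so you need two conventions. Unless something else is named, an energy here is an electronic energy at B3LYP-D3(BJ)/def2-SVP in the gas phase and a barrier is counted from the complex of the two partners. Likewise, bond orders are Wiberg bond orders in the IAO basis and charges are IAO charges.

Now walk the path from the reactant end. The path has a single stage.

Where does the transition state lie? The transition state is reached at 33% of the stretch of the path in which the bonds change. And how much of the change in the forming bonds has happened there? The two forming bonds have made 25% of their change in bond order at the transition state, on average: by that measure (under 40% early, over 60% late) it is early; where it lies on the way, in per cent of the stretch, is another measure.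

At that saddle point, keep your eye on two pairs of atoms, C1 with C7 and S6 with C2. 33% of the way along the stretch of the path in which the bonds change, the electronic energy at B3LYP-D3(BJ)/def2-SVP in the gas phase lies 15.9 kcal/mol above the complex of the two partners; C1-C7 measures 2.23 Å (bond order 0.29), S6-C2 measures 2.81 Å (0.21).

How high is the barrier, then? In the calculation the step has a barrier of 15.9 kcal/mol at B3LYP-D3(BJ)/def2-SVP in the gas phase, in electronic energy, above the complex of the two partners, and beside it stands a barrier of 18.1 kcal/mol at ωB97M-V/def2-TZVP//B3LYP-D3(BJ)/def2-SVP in the gas phase, in electronic energy, above the complex of the two partners.

How do C1-C7 and S6-C2 stand further along the stretch? 98% of the way along the stretch of the path in which the bonds change, the electronic energy at B3LYP-D3(BJ)/def2-SVP in the gas phase lies 25.4 kcal/mol below the complex of the two partners; C1-C7 measures 1.54 Å (bond order 0.98), S6-C2 measures 2.04 Å (0.86).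

At 98% of that stretch the path is not yet at its end: the energy there lies 6.1 kcal/mol above the minimum at the product end of the path. The step as a whole has a -31.5 kcal/mol reaction energy at B3LYP-D3(BJ)/def2-SVP in the gas phase, in electronic energy, between the minima at the two ends of the path. For steps of this kind the more reliable ωB97M-V/def2-TZVP puts the reaction energy about 10 kcal/mol lower than B3LYP-D3(BJ)/def2-SVP does, which would make it about -42 kcal/mol for this step.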